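In `COC(OC)[B@@H-:3](C)[N+:6](C)=[CH2:8]>>COC(OC)[B:3](C)[N:6](C)[CH3:8]`, how far has H3 travelled from B3 towards C8 at the saddle point, and how high does that point stand?

The step drawn here, read from left to right, is a hydride shift from boron to carbon in the Lewis adduct of a borane and an imine. The step starts from the Lewis adduct of the borane and the imine, and the B-N bond stays; the saddle point and the path are computed here for that adduct alone, in the gas phase.

The drawing settles which bonds are involved. B3 carries H3, a methyl group, a dimethoxymethyl group and N6, and it bears the formal negative charge. N6 bears the formal positive charge; it carries a methyl group and B3, and it is drawn with a double bond to the methylene end C8. In the product B3 has three substituents, C8 has become a methyl group on N6, and both formal charges are gone. So H3-C8 forms and B3-H3 breaks, and C8-N6 drops to a single bond, all in the same step. B3 and C8 are both bonded to N6, so H3 passes between two neighbours of one nitrogen. B3-N6 is drawn single on both sides.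

How long are the two bonds to H3 at the saddle point? The optimised structure has 1.93 Å for H3-C8 and 1.26 Å for B3-H3 at the transition state. For comparison, the two ends of the path have B3-H3 at 1.22 Å at the reactant end of the path and H3-C8 at 1.09 Å at the product end of the path.

How far has each bond come? The bond orders are of Wiberg's kind, in the IAO basis and the charges are IAO charges, at B3LYP-D3(BJ)/def2-SVP. The two bonds to H3 show an H3-C8 bond order of 0.11 at the transition state and a B3-H3 bond order of 0.76. H3-C8 has made 11% of its change in bond order, and B3-H3 has made 19% of its change in bond order. The two forming and breaking bonds have made 15% of their change in bond order on average; this is an early transition state. Along the path the bonds change in one stage.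

What of the bonds around N6? The structure has a C8-N6 bond order of 1.51 at the transition state and a B3-N6 bond order of 0.66.

What charge does H3 carry on its way? The calculation places a charge of -0.05 e on H3 at the reactant end of the path and a charge of 0.00 e on H3 at the transition state. The atom it leaves shows a charge of -0.05 e on B3 at the reactant end of the path and a charge of 0.03 e on B3 at the transition state. The atom it reaches shows a charge of -0.07 e on C8 at the reactant end of the path and a charge of 0.00 e on C8 at the transition state.

Now the height. The level is ωB97M-V/def2-TZVP//B3LYP-D3(BJ)/def2-SVP in the gas phase, the energies are given in electronic energy and a barrier is counted from the reactant at its lowest located minimum, unless something else is named. The calculation gives a barrier of 31.1 kcal/mol above the reactant at its lowest located minimum, in electronic energy at ωB97M-V/def2-TZVP//B3LYP-D3(BJ)/def2-SVP in the gas phase.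

Does a surrounding continuum move it? Going from the gas phase to the SMD (solvation model based on density) continuum model of acetonitrile at B3LYP-D3(BJ)/def2-SVP, in electronic energy, moves the barrier, counted from the reactant at its lowest located minimum, by 0.5 kcal/mol: the two values count as about the same.

Where does the step end? The path closes with a -27.3 kcal/mol reaction energy between the reactant and the product, each at its lowest located minimum, in electronic energy at ωB97M-V/def2-TZVP//B3LYP-D3(BJ)/def2-SVP in the gas phase.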